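`N[C:9]1=[C:7]([OH:3])[CH2:4]N=N1`

C4-C9 has to be made and C4-C7 has to be broken in this step: `N[C:9]1=[C:7]([OH:3])[CH2:4]N=N1>>[H]/[O+:3]=[C-:7]\[C:9]1(N)N=N[CH2:4]1`. In this step, as in every member of its class, a carbon-carbon bond forms, a carbon-carbon bond breaks, a carbon-oxygen single bond becomes a double bond and a carbon-carbon double bond becomes a single bond; the members are steps that start from one molecule, all from a public data set and recomputed here. Of a structure only the changing bonds, and which of them have an atom in common, decide on membership; 10 non-hydrogen atoms is the largest member's size. The starting molecule, `N[C:9]1=[C:7]([OH:3])[CH2:4]N=N1`, is a five-membered ring of three carbons and two nitrogens, and the two nitrogens sit side by side, joined by a double bond. Going round from the methylene carbon C4, the ring passes to C7, which carries the hydroxyl group with O3, then across the ring's carbon-carbon double bond to C9, which carries the amino group. C4 and C9 each have one of the ring nitrogens as a neighbour. For anyone who draws skeletons, the change is plain enough: C4 gives up C7 and takes C9 as its new partner, which puts C7 outside the ring. C7-C9 drops to a single bond and C7-O3 rises to a double bond. The product, `[H]/[O+:3]=[C-:7]\[C:9]1(N)[CH2:4]N=N1`, has a new four-membered ring made of C4, C9 and the two nitrogens. C9 now has four single bonds, to C4, to a ring nitrogen, to the amino group and to C7. C7 is bonded to C9 and O3 alone and is drawn with a formal negative charge, while O3 bears the hydrogen and a formal positive charge. Gas phase, electronic energies, barriers from the minimum at the reactant end of the path; the geometries come from B3LYP-D3(BJ)/def2-SVP. This step's barrier reads 86.3 kcal/mol at M06-2X/def2-TZVP and 84.0 kcal/mol at ωB97M-V/def2-TZVP, a move by -2.3 kcal/mol. Among the 73 steps of its class computed alike the median move is -1.0 kcal/mol; between -1.7 kcal/mol and 0.0 kcal/mol lie eight of ten: this step lies under the lower end of that span. For a next step computed alike expect the barrier at ωB97M-V/def2-TZVP within 1.0 kcal/mol of its barrier at M06-2X/def2-TZVP plus the class's median: eight of ten or more of the counted steps lay inside. With nothing added this step's barriers at M06-2X/def2-TZVP and at ωB97M-V/def2-TZVP lie 2.3 kcal/mol apart; with the median added the sum reads 85.3 kcal/mol and misses by 1.3 kcal/mol: outside the allowance. This step is itself among the 73 steps counted.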